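The forecaster could see the structures, the list of changing bonds, the level and the medium. It could not see a single number of the calculation. I put myself in that seat and begin with the drawing. The reaction is `C[C:8](N)([CH:9]=O)[CH3:4]>>C[C:8](N)=[CH2:4].O=[CH2:9]`.

I read it atom by atom. C8 carries an amino group, a plain methyl group, the methyl carbon C4 and the aldehyde carbon C9. H4 is bonded to C4. On the right stand two molecules, so the one reactant falls apart. C9-H4 forms. C4-H4 breaks. C8-C9 breaks. C8-C4 rises to a double bond. At the transition state H4, C4, C8 and C9 form a ring of four atoms. I commit to that picture and go on to what the forecaster made of it.

The forecaster reasoned that a four-centre hydrogen shift coupled to carbon-carbon cleavage would be electronically disfavoured. It reasoned that the hydrogen would have to move between two carbons bound to the same atom. It argued that the new double bond and the new C9-H4 bond would overlap poorly. It expected the amino group on C8 to soften this through its lone pair. It expected some hydride character in a transfer toward the carbonyl carbon. The forecaster judged that the four-centre nature would still dominate the barrier.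

The forecaster then turned to the shape of the saddle point. It reasoned that the step would be uphill on the electronic surface. It reasoned that one molecule would give two and that a strong carbon-carbon bond would break. It expected the transition state to resemble the products. It expected C8-C9 to be stretched a great deal and C9-H4 to be short already. The forecaster concluded that the transition state would be late.

Now the calculation. I begin at the reactant end, with the two bonds that must go. There I find C8-C9 measuring 1.53 Å at the reactant end of the path and C4-H4 measuring 1.10 Å.

I move to the saddle point and take the carbon-carbon bond that breaks. The optimised structure has C8-C9 measuring 1.79 Å at the transition state. The forecast of 2.15 Å for C8-C9 was 0.36 Å too long.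

Next I take the bond that H4 is making. Here the geometry gives C9-H4 measuring 1.25 Å. The forecast of 1.45 Å for C9-H4 was 0.20 Å too long.

I set the two bonds to H4 side by side. C4-H4 at the transition state, 1.55 Å, is longer than C9-H4, 1.25 Å. The path then ends with C9-H4 measuring 1.12 Å at the product end of the path.

Geometry is settled, so I turn to energy. What follows is electronic energy at ωB97M-V/def2-TZVP on geometries from B3LYP-D3(BJ)/def2-SVP in the gas phase wherever nothing else is named, with each barrier counted from the minimum at the reactant end of the path. I take the two ends of the step. The calculation assigns them a reaction energy of 24.1 kcal/mol in electronic energy between the minima at the two ends of the path at ωB97M-V/def2-TZVP//B3LYP-D3(BJ)/def2-SVP in the gas phase.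

Then comes the climb itself. The step carries a barrier of 77.6 kcal/mol in electronic energy above the minimum at the reactant end of the path at ωB97M-V/def2-TZVP//B3LYP-D3(BJ)/def2-SVP in the gas phase. The blind forecast of 72.0 kcal/mol for the barrier in electronic energy above the minimum at the reactant end of the path at ωB97M-V/def2-TZVP//B3LYP-D3(BJ)/def2-SVP in the gas phase was 5.6 kcal/mol too low.

One question remains: how far has each bond come at the saddle point? By bond order is meant the Wiberg bond order in the IAO basis, by charge the IAO charge, at B3LYP-D3(BJ)/def2-SVP. The structure carries C9-H4 with a bond order of 0.58 at the transition state, C4-H4 with a bond order of 0.27 and C8-C9 with a bond order of 0.58. Beside them stands C8-C4 with a bond order of 1.13.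

I turn those into progress, one bond at a time. C9-H4 stands at 63% of its change in bond order. C4-H4 stands at 72% of its change in bond order. C8-C9 stands at 38% of its change in bond order.

Now I compare them in pairs. At the transition state, C9-H4 is further along than C8-C9. C4-H4 is further along than C8-C9 at the transition state.

What of the path as a whole? The path runs in one stage, with a synchronicity of 0.83 at the transition state. The three forming and breaking bonds have made 58% of their change in bond order on average at the transition state. The blind forecast that the transition state would be late does not hold: this is a central transition state.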